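Look at the step as drawn, and start with what sits on the reacting atoms: `C[Se@:5](=[O:8])[CH2:7][CH2:9]c1ccncc1>>C[Se:5][OH:8].c1cc([CH:9]=[CH2:7])ccn1`. The step drawn here, read from left to right, is a selenoxide syn elimination.

What does Se5 carry on the left? You find a methyl group, the oxygen O8 drawn with a double bond, and the methylene carbon C7; the drawing also gives this selenium a defined configuration. What stands next to C7? That is C9, a second methylene carbon, which holds H9 and a pyridine ring, joined at the ring position opposite the nitrogen.

And on the right? You now have two separate molecules. One is `C[Se:5][OH:8]`: selenium with its methyl group and a hydroxyl group, made up of O8 and the former H9. The other is `[CH2:7]=[CH:9]c1ccncc1`, a pyridine ring with a vinyl group, where C9 is the carbon on the ring and C7 is the methylene end.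

Which bond is new? H9-O8 forms, as H9 passes from C9 to O8. Which bonds are gone? H9-C9 breaks, and C7-Se5 breaks. C9-C7 rises to a double bond. The selenium-oxygen bond, drawn double on the left, is drawn single on the right.

The comparison is of electronic energies in the gas phase; the geometries come from B3LYP-D3(BJ)/def2-SVP and stay the same at both levels; each reaction energy is taken between the separate, relaxed molecules of the two sides. From B3LYP/def2-SVP to B3LYP-D3(BJ)/def2-SVP this step's reaction energy goes from -5.6 kcal/mol to 1.7 kcal/mol, a shift of +7.3 kcal/mol; so the reaction energy changes sign with the level. For this class (99 counted steps), the shift has a median of +8.2 kcal/mol, eight of ten from +6.4 kcal/mol to +11.7 kcal/mol; this step, one of those counted, lies inside that span. For a further step of this class, the reaction energy at B3LYP-D3(BJ)/def2-SVP is estimated as the one at B3LYP/def2-SVP plus 8.2 kcal/mol, usually to within 3.5 kcal/mol, that span's farthest reach from its median; such a margin covers the move from one level to the other and says nothing of the error left at the second. On this step: -5.6 kcal/mol plus 8.2 kcal/mol gives 2.6 kcal/mol, against 1.7 kcal/mol at B3LYP-D3(BJ)/def2-SVP, a gap of 0.9 kcal/mol, inside the margin.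

How often such an estimate holds was counted on some computed cases of the class; for further cases it may hold less often.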